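The forecaster's first thought, looking at `[H]/[N:3]=[CH:8]\N` next to `C[CH2:5][CH:1](C)[NH2:7]`, would be that a saturated carbon is being handed from one carbon to another with nothing to help it. The forecaster pictured C5 caught between its old and its new partner, tied to both by two stretched partial bonds, and it reasoned that such an arrangement should be very costly. The forecaster argued that the balance of the step should be unfavourable, and it reasoned that this would push the barrier up and shift the transition state toward the product side. The forecaster thought the amino group on C8 would make that carbon a poorer partner for the incoming carbon, which should add to the cost again. For the geometry it expected the breaking carbon-carbon bond to be strongly stretched, and it guessed that the forming one would be the shorter of the two. The forecaster concluded that the transition state would be late.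

Let us put the labelled reaction on the board before we look at anything else: `[H]/[N:3]=[CH:8]\N.C[CH2:5][CH:1](C)[NH2:7]>>[H]/[N:7]=[CH:1]\C.C[CH2:5][CH:8](N)[NH2:3]`. We read off the drawing that C8-C5 forms and N3-H7 forms, while C5-C1 breaks and H7-N7 breaks. The ethyl group's methylene carbon C5 sits on C1 in the reactant and on C8 in the product. H7 sits on N7 in the reactant and on N3 in the product. In the drawings C1-N7 rises to a double bond, and C8-N3 drops to a single bond. The reacting atoms at the saddle point make a ring of six: H7, N7, C1, C5, C8 and N3.

The energies are electronic energies at B3LYP-D3/TZVP in the gas phase, each side as the set optimised it, each molecule on its own: the energies and the saddle point come from the RGD1 data set, which assigned the saddle point to this reaction with a trained classifier and reports no path followed from it at a DFT level. Ours are the bond orders (Wiberg, IAO basis) and the IAO charges, at B3LYP-D3(BJ)/def2-SVP on the set's geometries.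

We begin with the carbon that changes partners. On the forming side the optimised saddle point has C8-C5 measuring 2.61 Å at the transition state. The forecast of 2.05 Å for C8-C5 came out 0.56 Å too short. On the breaking side we find C5-C1 measuring 2.45 Å. As to that distance, the forecast of 2.25 Å for C5-C1 came out 0.20 Å too short.

The hydrogen comes next on our board. The same structure shows N3-H7 measuring 1.12 Å and H7-N7 measuring 1.50 Å.

Now we ask how far each bond has come in terms of bond order. For the two carbon-carbon bonds: C8-C5 has made 24% of its change in bond order, and C5-C1 has made 65% of its change in bond order. For the two bonds to H7: N3-H7 has made 67% of its change in bond order, and H7-N7 has made 70% of its change in bond order. The two flanking carbon-nitrogen bonds show a bond order of 1.60 for C1-N7 and a bond order of 1.44 for C8-N3. Over the whole set, the four forming and breaking bonds have made 57% of their change in bond order on average. On where the saddle point lies between the two sides, the blind forecast that the transition state would be late does not hold: this is a central transition state.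

That leaves the energies. Between the two sides we have a reaction energy of 8.1 kcal/mol. For the way back the data set has a 58.5 kcal/mol reverse barrier above the separate products. In the forward direction the calculation gives a barrier above the separate reactants that comes to 66.6 kcal/mol. The blind forecast of 82.0 kcal/mol for the barrier came out 15.4 kcal/mol too high. A second calculation, at the more reliable ωB97M-V/def2-TZVP//B3LYP-D3(BJ)/def2-SVP and with each molecule at its lowest located minimum, gives this step a forward barrier of 75.4 kcal/mol.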